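How large is the barrier of this step in two kinds of calculation, and what do I allow for on a next step of its kind?

Start with what is drawn: `CCC(=O)C[C@@:3]1([O:2]C)[N:4]=[N:9]1>>CCC(=O)C[C:3][O:2]C.[N:4]#[N:9]`. C3 carries two groups beside its two nitrogens, a methoxy group through O2 and a methylene group. That methylene is bonded to a ketone carbonyl carbon, whose other neighbour is an ethyl group. The step drawn here, read from left to right, is a loss of dinitrogen from a diazirine to a carbene.

Now take the molecules one at a time. The reactant, `CCC(=O)C[C:3]1([O:2]C)[N:4]=[N:9]1`, holds a three-membered ring. Its members are C3, N4 and N9, and N4 and N9 are joined by a double bond. C3 has four neighbours, N4, N9, O2 and the methylene carbon, and it bears no hydrogen. The carbonyl carbon stands two bonds from C3, with the methylene between them, and no bond of the carbonyl or the ethyl group changes in this step.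

Two bonds break, C3-N4 and C3-N9, and both belong to the ring. No bond forms between atoms that were apart. The two nitrogens leave as one molecule, `[N:4]#[N:9]`, in which N4 and N9 are drawn with a triple bond. The other product is `CCC(=O)C[C:3][O:2]C`, and what is new in it is C3, which now bears two neighbours, O2 and the methylene carbon, and is the carbene centre. Neither product holds a ring, and no atom on either side of the reaction is drawn with a charge.

On geometries from B3LYP-D3(BJ)/def2-SVP throughout: electronic energies in the gas phase, with barriers from the reactant at its lowest located minimum. -2.0 kcal/mol: by so much this step's barrier moves from M06-2X/def2-TZVP, 31.2 kcal/mol, to ωB97M-V/def2-TZVP, 29.2 kcal/mol. Over 53 steps of the class, computed alike, that change has a median of -2.1 kcal/mol; its middle eight tenths run from -2.4 kcal/mol to -1.8 kcal/mol: this step lies inside that span. A next step of this class computed alike: its barrier at M06-2X/def2-TZVP plus the class's median, give or take 0.3 kcal/mol, is what to expect at ωB97M-V/def2-TZVP: it held in eight of ten or more of these steps. For this step too the sum came within the allowance: 29.1 kcal/mol, 0.1 kcal/mol from its barrier at ωB97M-V/def2-TZVP; with nothing added the two barriers lie 2.0 kcal/mol apart; this step is itself among the 53 steps counted.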